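In the reaction as drawn, `C[Si:6](C)(C)[O:5]/[CH:2]=[CH:4]\[C:3](c1ccoc1)=[O:9]>>C[Si:6](C)(C)[O:9]/[C:3](c1ccoc1)=[CH:4]\[CH:2]=[O:5]`, a trimethylsilyl group sits on O5 and a furan ring sits on C3. As drawn, from left to right, this step is a 1,5-shift of a silyl group between the two oxygens of a silyl enol ether of a 1,3-dicarbonyl compound. The reactant `C[Si:6](C)(C)[O:5]/[CH:2]=[CH:4]\[C:3](=[O:9])c1ccoc1` is built on a chain of three carbons, C2, C4 and C3, with an oxygen at each end of the chain. C2 bears one hydrogen and O5, and O5 carries Si6 with its three methyl groups. C4 bears one hydrogen and is joined to C2 by a double bond, with O5 and C3 cis across that bond. C3 is a carbonyl carbon: it holds O9 by a double bond, and its remaining substituent is the furan ring, attached through a ring carbon one atom removed from the ring oxygen. The furan ring has five members, four carbons and one oxygen, and none of its bonds stands among those that change. In the reactant, O9 bears nothing beyond C3. In the step, the O5-Si6 bond breaks and the O9-Si6 bond forms, so Si6 passes from one oxygen to the other and keeps its three methyl groups. C2-O5 rises to a double bond, and C4-C2 drops to a single bond. C3-C4 rises to a double bond, and O9-C3 drops to a single bond. The product `C[Si:6](C)(C)[O:9]/[C:3](=[CH:4]\[CH:2]=[O:5])c1ccoc1` is a silyl enol ether in which C3 now bears the silylated O9 and the furan ring, and C2 is now an aldehyde carbon, with O9 and C2 cis across the new double bond. Counted from the reactant at its lowest located minimum: electronic energies, gas phase, geometries from B3LYP-D3(BJ)/def2-SVP throughout. The barrier of this step: 11.6 kcal/mol at M06-2X/def2-TZVP; 10.3 kcal/mol at ωB97M-V/def2-TZVP; the move, -1.3 kcal/mol. In its class, 49 steps computed alike, the same change comes to -1.4 kcal/mol in the median and to between -1.9 kcal/mol and -0.8 kcal/mol in eight of ten: this step lies inside that span. A next step of this class computed alike: its barrier at M06-2X/def2-TZVP plus the class's median, give or take 0.6 kcal/mol, is what to expect at ωB97M-V/def2-TZVP: it held in eight of ten or more of these steps. For this step the sum is 10.2 kcal/mol and the barrier at ωB97M-V/def2-TZVP 10.3 kcal/mol: 0.1 kcal/mol apart, within the allowance.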